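The bonds to be made and broken are read from the reaction `Fc1ccc([C:4](=[CH2:2])/[CH:11]=[CH:6]\[CH:10]=[CH:1]/[CH3:5])cc1>>Fc1ccc(/[C:4]([CH3:2])=[CH:11]/[CH:6]=[CH:10]\[CH:1]=[CH2:5])cc1`: H5-C2 forms and H5-C5 breaks. The step drawn here, read from left to right, is a [1,7]-sigmatropic hydrogen shift.

The reactant `[CH2:2]=[C:4](/[CH:11]=[CH:6]\[CH:10]=[CH:1]/[CH3:5])c1ccc(F)cc1` is an open chain of seven carbons, running C2, C4, C11, C6, C10, C1, C5, with a para-fluorophenyl ring on C4. As drawn, it has three double bonds, C4-C2, C11-C6 and C10-C1, which alternate along the chain with the single bonds C4-C11, C6-C10 and C1-C5. The two inner double bonds, C11-C6 and C10-C1, are both drawn cis. At one end of the chain stands C5, a methyl carbon joined to C1, and H5 is one of its three hydrogens. At the other end stands C2, a methylene carbon with two hydrogens, doubly bonded to C4. C4 bears the aryl ring and no hydrogen, and the fluorine on that ring stands para to C4. C11, C6, C10 and C1 each bear one hydrogen and no other group.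

H5 leaves C5 and ends on C2, at the opposite end of the chain. Every carbon-carbon link of the chain stays in place, and no ring forms or opens. C5-C1 rises to a double bond, C10-C6 rises to a double bond and C11-C4 rises to a double bond. C1-C10 drops to a single bond, C6-C11 drops to a single bond and C4-C2 drops to a single bond. In the product `[CH2:5]=[CH:1]/[CH:10]=[CH:6]\[CH:11]=[C:4](/[CH3:2])c1ccc(F)cc1`, C2 is a methyl carbon on C4 and C5 is a methylene end on C1. The aryl ring and C6 are drawn trans across the new C4-C11 double bond, and the new C10-C6 double bond is drawn cis.

Geometries from B3LYP-D3(BJ)/def2-SVP; on them electronic energies in the gas phase, barriers from the reactant at its lowest located minimum. +6.7 kcal/mol: by so much this step's barrier moves from B3LYP-D3(BJ)/def2-SVP, 18.7 kcal/mol, to ωB97M-V/def2-TZVP, 25.4 kcal/mol. Among the 151 steps of its class computed alike the median move is +6.5 kcal/mol; between +5.7 kcal/mol and +7.3 kcal/mol lie eight of ten: this step lies inside that span. For a next step of this class computed alike: add the class's median to the barrier at B3LYP-D3(BJ)/def2-SVP and allow for 0.8 kcal/mol: so near the sum came to the barrier at ωB97M-V/def2-TZVP in eight of ten or more of these steps. Tried on this step: 25.2 kcal/mol expected, 25.4 kcal/mol found at ωB97M-V/def2-TZVP: off by 0.2 kcal/mol, inside the allowance.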